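How far along its path does the saddle point of this step lie, and does that go with its class?

Let us start at the reactant end of the path, where no bond has begun to change and the two molecules are exactly as drawn: `C/[N+:6]([CH2-:7])=[CH:8]\C#N.C[C:2](C#N)=[CH2:5]>>C[N:6]1[CH2:7][C@:2](C)(C#N)[CH2:5][C@H:8]1C#N`.

The step drawn here, read from left to right, is a 1,3-dipolar cycloaddition of an azomethine ylide to an alkene.

Take the azomethine ylide, `C/[N+:6]([CH2-:7])=[CH:8]\C#N`. Its three reacting atoms are C7, N6 and C8, connected in that order. N6 carries the formal positive charge and a methyl group. C7 is a methylene end with the formal negative charge, joined to N6 by a single bond as drawn. C8 is joined to N6 by a double bond and bears one hydrogen and a cyano group. One end of the ylide therefore has a cyano group directly on it, and the other end has two hydrogens.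

Now the alkene, `C[C:2](C#N)=[CH2:5]`. Its double bond runs between C2 and C5. C5 is a plain methylene end with two hydrogens. C2 has no hydrogen: it bears a methyl group and a cyano group. So a cyano group stands on one reacting carbon of each molecule, on C8 in the ylide and on C2 in the alkene.

Which bonds must change? Match the ends of the two molecules. C8-C5 forms: the ylide carbon with the cyano group joins the methylene end of the alkene. C7-C2 forms: the methylene end of the ylide joins the alkene carbon with the methyl and cyano groups. These are the two new bonds, and no bond breaks outright. C5-C2 drops to a single bond.

The product, `C[N:6]1[CH2:7][C@:2](C)(C#N)[CH2:5][C@H:8]1C#N`, is a saturated five-membered ring with one nitrogen. Walk round it: N6, C7, C2, C5, C8, and back to N6. N6 is neutral here, with three single bonds, and it still carries its methyl group. C2 is a quaternary carbon carrying the methyl and cyano groups, with C7 and C5 as its ring neighbours. C8 carries its hydrogen and cyano group between C5 and N6. The two ring carbons with cyano groups, C2 and C8, are both bonded to C5, and each is drawn with a defined configuration. The shape of the transition state in this step is exo.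

At B3LYP-D3(BJ)/def2-SVP in the gas phase: electronic energies, counted from the complex of the two partners; a bond's progress is the share made of its change in Wiberg bond order between the path's two ends. 4.1 kcal/mol is the barrier, -41.5 kcal/mol the reaction energy. At the saddle point C8-C5 measures 2.29 Å (bond order 0.32) and C7-C2 measures 2.48 Å (bond order 0.23). The 258 steps of its class, computed alike, have a median of 27% for how far the two forming bonds have come at the saddle point, and eight of ten lie between 20% and 30%; here it is 27% on the mean: this step lies inside that span. Halved at the median of their reaction energies, -43.0 kcal/mol, these steps show a median of 26% at the saddle points of the more downhill half and of 27% in the other half: within a point of each other: in this class the two halves do not part; this step is of the less downhill half. Three classes, computed alike and ordered by their median reaction energies, each with that median and, behind it, the median of how far the bonds have come at its saddle points: this step's class, 258 steps: -43.0 kcal/mol, 27%; a Claisen-type [3,3]-sigmatropic rearrangement of an allyl vinyl or allyl aryl ether, sulfide or amine, 2,117 steps: -16.3 kcal/mol, 44%; a [1,5]-sigmatropic hydrogen shift, 508 steps: -3.4 kcal/mol, 49%. In this step's class the bonds have come within 7 points of the class's median in eight of ten or more of the steps: so much to allow for on a next step of the class. For steps of this kind the more reliable ωB97M-V/def2-TZVP puts the reaction energy about 9 kcal/mol lower than B3LYP-D3(BJ)/def2-SVP does, which would make it about -50 kcal/mol for this step. At ωB97M-V/def2-TZVP the median reaction energy for this step's class would be about -52 kcal/mol in place of -43.0 kcal/mol.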